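`CC(C)(C)[C:1]1=[C:4](c2ccco2)[C:8](=[O:3])[C:7](=[O:9])[O:2]1>>CC(C)(C)[C:1]([C:4](c1ccco1)=[C:8]=[O:3])=[O:2].[C-:7]#[O+:9]`

`COC[C:4]1=[C:1](C(C)(C)C)[O:2][C:7](=[O:9])[C:8]1=[O:3]>>COC[C:4]([C:1](C(C)(C)C)=[O:2])=[C:8]=[O:3].[C-:7]#[O+:9]`

Taken from left to right as drawn, the one reaction is a loss of carbon monoxide from a furan-2,3-dione to an alpha-oxoketene and so is the other.

Each left-hand side is one molecule with a five-membered ring of one oxygen atom and four carbon atoms. In the 2-furyl member and the methoxymethyl member alike, that ring runs from O2 through C1, C4, C8 and C7 back to O2, with a double bond between C1 and C4, O3 doubly bonded to C8 and O9 doubly bonded to C7. Each right-hand side is two molecules: an open-chain alpha-oxoketene and carbon monoxide, which consists of C7 and O9. Two bonds are gone in both members: O2-C7 and C7-C8 break, and the ring is open. The right-hand side holds no bond between atoms that are unbonded on the left-hand side. O2-C1 rises to a double bond, which makes O2 a ketone oxygen on C1. C8-C4 rises to a double bond, which gives the ketene chain of C4, C8 and O3. C4-C1 drops to a single bond. C7-O9, double on the left-hand side, is drawn as a triple bond in carbon monoxide.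

The one group that differs stands on C4: a furan ring joined through the carbon next to its oxygen atom in the 2-furyl member, and a methoxymethyl group joined through its methylene carbon in the methoxymethyl member. It stands on C4 on both sides of each reaction, directly on an atom whose bonds change and next to C1 and C8. Its own bonds are drawn alike on both sides.

Right-hand side less left-hand side, taken between the separate, relaxed molecules of the two sides: that is either member's reaction energy; the reaction energies compared are electronic ones, for the gas phase; two reaction energies within 1.0 kcal/mol of each other are too close to call; otherwise the more negative one is named as the lower; the same structures, those optimised at B3LYP-D3(BJ)/def2-SVP, are used at both levels.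

At B3LYP-D3(BJ)/def2-SVP the 2-furyl member shows a reaction energy of 24.6 kcal/mol, the methoxymethyl member one of 22.3 kcal/mol: a difference of 2.3 kcal/mol, and the methoxymethyl member lies lower.

For the reaction energy at B3LYP-D3(BJ)/def2-TZVP the calculation returns 17.0 kcal/mol for the 2-furyl member and 14.9 kcal/mol for the methoxymethyl member: a difference of 2.1 kcal/mol, and the methoxymethyl member lies lower.

The difference, the methoxymethyl member's reaction energy less the 2-furyl member's, is itself a reaction energy: that of a formal exchange, the methoxymethyl member's reaction run forwards and the 2-furyl member's run backwards.

Putting B3LYP-D3(BJ)/def2-TZVP in place of B3LYP-D3(BJ)/def2-SVP shifts the 2-furyl member's reaction energy by -7.6 kcal/mol and the methoxymethyl member's by -7.4 kcal/mol; the difference reads -2.3 kcal/mol at B3LYP-D3(BJ)/def2-SVP and -2.1 kcal/mol at B3LYP-D3(BJ)/def2-TZVP and so changes by 0.2 kcal/mol.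

For this class the count runs over 345 pairs, which draw on 238 reactions: this change of level shifts a reaction energy by 6.5 kcal/mol and the difference within a pair by 0.3 kcal/mol, median sizes; in eight pairs out of ten the difference changes by at most 0.7 kcal/mol; 200 pairs can be ranked at B3LYP-D3(BJ)/def2-SVP, and at B3LYP-D3(BJ)/def2-TZVP the ranking is unchanged in 190, reversed in none and lost, as too close, in 10; this pair is part of that count.

For a pair of the class that was not counted, the difference at B3LYP-D3(BJ)/def2-TZVP can be put equal to the one at B3LYP-D3(BJ)/def2-SVP, a rule that is off by 0.7 kcal/mol or less eight times out of ten; in 190 of the 200 ranked pairs the lower member stays the same; one reaction energy alone shifts by 6.5 kcal/mol in the median, at least double the 0.3 kcal/mol of a difference; whether either level is right in itself, these counts do not say.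

Carried over unchanged, this pair's difference would be off by 0.2 kcal/mol, within the 0.7 kcal/mol allowed; at B3LYP-D3(BJ)/def2-SVP as at B3LYP-D3(BJ)/def2-TZVP, the lower reaction energy belongs to the methoxymethyl member.

How often such an estimate holds was counted on some computed cases of the class; for further cases it may hold less often.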